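`C=C/[CH:8]=[N+:5](/C)[CH2-:7].C[Se][CH:2]=[CH2:6]>>C=C[C@H:8]1[N:5](C)[CH2:7][CH2:6][C@@H:2]1[Se]C`

`C/[N+:5]([CH2-:7])=[CH:8]/[C:1](C)=O.C[Se][CH:2]=[CH2:6]>>C[Se][C@@H:2]1[C@@H:8]([C:1](C)=O)[N:5](C)[CH2:7][CH2:6]1`

One class holds both reactions shown: taken from left to right as drawn, either one is a 1,3-dipolar cycloaddition of an azomethine ylide to an alkene.

Both the vinyl member and the acetyl member start from the same alkene, in which C2 and C6 are joined by a double bond and C2 carries a methylseleno group. The second molecule on the left-hand side of each reaction is an azomethine ylide with a common core: N5 bears a methyl group and a formal positive charge, is double-bonded to C8, and is singly bonded to C7, a methylene end with a formal negative charge. The right-hand side of each reaction is one neutral molecule with a five-membered ring of N5, C7, C6, C2 and C8. It has two bonds that the left-hand side lacks: C8-C2 forms and C7-C6 forms, and these close the ring. No bond is lost outright. C2-C6 drops to a single bond, the double bond between C8 and N5 is a single bond on the right-hand side, and the two formal charges are gone. The one group that differs sits on C8: a vinyl group in the vinyl member, and in the acetyl member an acetyl group, attached through its carbonyl carbon C1. On the left-hand side this group stands on the double-bonded carbon of the ylide, on the right-hand side on the ring carbon between N5 and C2; on both sides it sits directly on an atom whose bonds change.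

The four reaction energies are electronic energies, computed at B3LYP-D3(BJ)/def2-SVP; right-hand side less left-hand side, taken between the separate, relaxed molecules of the two sides: that is either member's reaction energy; the four numbers rest on the structures optimised in the gas phase; two reaction energies within 1.0 kcal/mol of each other are too close to call; otherwise the more negative one is named as the lower.

In the gas phase the reaction energy of the vinyl member is -60.1 kcal/mol and that of the acetyl member -49.3 kcal/mol, so that the vinyl member lies 10.8 kcal/mol lower.

The vinyl member has a reaction energy of -58.2 kcal/mol in a conductor-like polarizable continuum model of toluene, the acetyl member one of -47.2 kcal/mol; the difference comes to 11.0 kcal/mol, and the lower value belongs to the vinyl member.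

Subtracting the vinyl member's reaction energy from the acetyl member's gives the energy of a formal exchange: the acetyl member's reaction forwards, the vinyl member's backwards.

From the gas phase to the conductor-like model of toluene, +1.9 kcal/mol is the shift of the vinyl member's reaction energy and +2.1 kcal/mol that of the acetyl member's; the difference reads +10.8 kcal/mol in the gas phase and +11.0 kcal/mol in the conductor-like model of toluene and so changes by 0.2 kcal/mol.

For 381 pairs from 354 reactions of the class, this change of medium shifts a reaction energy by 2.3 kcal/mol and the difference within a pair by 0.3 kcal/mol, median sizes; in eight pairs out of ten the difference changes by at most 0.5 kcal/mol; for the 298 pairs that can be ranked in the gas phase, the ranking in the conductor-like model of toluene is the same in 288, reversed in none and too close to call in 10; this pair was itself counted.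

If a further pair from the class is to be judged, estimate the difference in the conductor-like model of toluene by the one in the gas phase; eight times out of ten the two lie within 0.5 kcal/mol; of the 298 ranked pairs the ranking survives in 288; the 0.3 kcal/mol of a difference compares with 2.3 kcal/mol for a reaction energy on its own: at least double; the 0.5 kcal/mol reflects how the differences scatter, not how accurate the continuum model is.

Held against that rule, this pair's difference changes by 0.2 kcal/mol, within the rule's 0.5 kcal/mol; in the gas phase as in the conductor-like model of toluene, the lower reaction energy belongs to the vinyl member.

How often such an estimate holds was counted on some computed cases of the class; for further cases it may hold less often.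

On the same geometries the more reliable ωB97M-V/def2-TZVP gives gas-phase reaction energies of -68.5 kcal/mol for the vinyl member and -55.3 kcal/mol for the acetyl member.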